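In the reaction `C[C:6](=O)[N:2](C)/[C:8](C)=[N:7]/c1ccccc1>>C[C:6](=O)[N:7](c1ccccc1)/[C:8](C)=[N:2]/C`, N2 carries a methyl group and the acetyl group, whose carbonyl carbon is C6, and N2 is joined by a single bond to C8. C8 bears a second methyl group and a double bond to N7, and N7 bears the phenyl group. As drawn, from left to right, this step is a 1,3-shift of an acyl group between the two nitrogens of an amidine. C6-N7 forms as a new bond and C6-N2 breaks. N2-C8 rises to a double bond, and C8-N7 drops to a single bond. In the product, N7 carries the acetyl group, the phenyl group and C8, while N2 keeps its methyl group and C8.

The forecaster pictured the lone pair of N7 attacking C6 as the bond to N2 stretched. The forecaster reasoned that the phenyl group would make N7 a weaker nucleophile. It reasoned that the amide character at N2 would be lost before new amide character developed on N7. It expected the cyclic arrangement of N2, C6, N7 and C8 to be costly. The forecaster concluded that these factors would all push the barrier up. For the other end of the step, the forecaster reasoned that the product would dilute the lone pair of N7 among three acceptors. It thought the reactant would profit from the phenyl group in conjugation with the double bond. The forecaster expected the product to be less stable than the reactant.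

The first question is how high the saddle point stands. Throughout, energies are given in electronic energy at ωB97M-V/def2-TZVP//B3LYP-D3(BJ)/def2-SVP in the gas phase, unless something else is named, and a barrier is counted from the reactant at its lowest located minimum. The calculation gives a barrier in electronic energy above the reactant at its lowest located minimum at ωB97M-V/def2-TZVP//B3LYP-D3(BJ)/def2-SVP in the gas phase that comes to 32.6 kcal/mol. The blind forecast of 28.0 kcal/mol for the barrier in electronic energy above the reactant at its lowest located minimum at ωB97M-V/def2-TZVP//B3LYP-D3(BJ)/def2-SVP in the gas phase was 4.6 kcal/mol too low.

The same saddle point can be quoted in other kinds of energy. Zero-point energy comes in next, with a barrier in electronic energy with zero-point energy above the reactant at its lowest located minimum at ωB97M-V/def2-TZVP//B3LYP-D3(BJ)/def2-SVP in the gas phase that comes to 30.7 kcal/mol. Enthalpy appears as a barrier in enthalpy above the reactant at its lowest located minimum at ωB97M-V/def2-TZVP//B3LYP-D3(BJ)/def2-SVP in the gas phase that comes to 30.8 kcal/mol. Free energy then shows a barrier in free energy (harmonic, 1 atm) above the reactant at its lowest located minimum at ωB97M-V/def2-TZVP//B3LYP-D3(BJ)/def2-SVP in the gas phase that comes to 30.6 kcal/mol. Going from electronic energy to free energy (harmonic, 1 atm) at B3LYP-D3(BJ)/def2-SVP in the gas phase lowers the barrier, counted from the reactant at its lowest located minimum, by 2.0 kcal/mol. Treating the low modes separately leaves a barrier in free energy (low modes after Grimme, 1 atm) above the reactant at its lowest located minimum at ωB97M-V/def2-TZVP//B3LYP-D3(BJ)/def2-SVP in the gas phase that comes to 30.5 kcal/mol.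

A standard state names the reference pressure or concentration at which a free energy is counted, and for a dissolved species that reference is a concentration. The molar reference yields a barrier in free energy (harmonic, 1 M) above the reactant at its lowest located minimum at ωB97M-V/def2-TZVP//B3LYP-D3(BJ)/def2-SVP in the gas phase that comes to 30.6 kcal/mol. With the low modes treated separately, the figure is a barrier in free energy (low modes after Grimme, 1 M) above the reactant at its lowest located minimum at ωB97M-V/def2-TZVP//B3LYP-D3(BJ)/def2-SVP in the gas phase that comes to 30.5 kcal/mol.

The starting point of the count is a choice of its own. A second zero for this saddle point yields a barrier in electronic energy above the minimum at the reactant end of the path at ωB97M-V/def2-TZVP//B3LYP-D3(BJ)/def2-SVP in the gas phase that comes to 31.8 kcal/mol.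

What remains is where the step leads. The path ends with a 3.9 kcal/mol reaction energy in electronic energy between the minima at the two ends of the path at ωB97M-V/def2-TZVP//B3LYP-D3(BJ)/def2-SVP in the gas phase. The step also has a 5.3 kcal/mol reaction energy in electronic energy between the minima at the two ends of the path at B3LYP-D3(BJ)/def2-SVP in the gas phase. The count likewise yields a 4.5 kcal/mol reaction energy in electronic energy between the separate, relaxed molecules of the two sides at ωB97M-V/def2-TZVP//B3LYP-D3(BJ)/def2-SVP in the gas phase. The blind forecast of 3.0 kcal/mol for the reaction energy in electronic energy between the separate, relaxed molecules of the two sides at ωB97M-V/def2-TZVP//B3LYP-D3(BJ)/def2-SVP in the gas phase was 1.5 kcal/mol too low, which counts as a hit.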